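A: Look at the groups around the sulfur as drawn: `C[CH:7]([CH3:9])[S@+:4](C)[CH-:8]c1ccccc1>>C[CH:7]=[CH2:9].C[S:4][CH2:8]c1ccccc1`. S4 carries a formal plus charge and holds a methyl group, the isopropyl carbon C7 and the carbon C8. C8 carries the formal minus charge and a phenyl ring. C9 is a methyl end of that isopropyl group, and H9 sits on it.

B: Which bonds have to change?

A: H9-C8 forms, H9-C9 breaks and C7-S4 breaks, while C9-C7 rises to a double bond. The products are the alkene `C=CC` and the sulfide `CSCc1ccccc1`. As drawn, from left to right, this step is an alpha',beta elimination of a free sulfonium ylide over five centres, the ylide carbon taking the beta hydrogen, giving an alkene and a sulfide.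

B: What would one expect from the structures alone?

A: The forecaster reasoned that C8 would reach over as an internal base for H9. The forecaster argued that C8 was already an anion and that the leaving sulfide was neutral. That should put the transfer of H9 ahead of the cleavage of C7-S4.

B: And the geometry of the saddle point?

A: The forecaster expected H9 to have moved close to C8 by then, and it expected C7-S4 to be only somewhat stretched.

B: And the height of the barrier?

A: The forecaster reasoned that the phenyl ring on C8 should make the ylide costlier to use as a base. The forecaster judged that neutralising the charges on the way to a sulfide and an alkene should keep the barrier within reach.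

B: Now to the calculation. What does the transition state look like?

A: The optimised structure has H9-C8 at 1.65 Å and H9-C9 at 1.23 Å and C7-S4 at 2.47 Å at the transition state. Beside these values stand H9-C9 measuring 1.10 Å at the reactant end of the path and C7-S4 measuring 1.92 Å. The new bond settles at H9-C8 measuring 1.10 Å at the product end of the path. On the forming bond, the blind forecast of 1.45 Å for H9-C8 at the transition state proved 0.20 Å too short. The forecast of 2.25 Å for C7-S4 proved 0.22 Å too short.

B: How far has each bond come in terms of bond order?

A: The bond orders are of Wiberg's kind, in the IAO basis and the charges are IAO charges, at B3LYP-D3(BJ)/def2-SVP. H9-C8 has covered 28% of the way to its product bond order at the transition state, and H9-C9 has covered 30% of the way to its product bond order. Along the path H9-C9 and H9-C8 change together. Turning to the sulfur, C7-S4 has covered 55% of the way to its product bond order at the transition state. The saddle point shows an H9-C8 bond order of 0.27, an H9-C9 bond order of 0.66 and a C7-S4 bond order of 0.34. The carbon pair that ends as the alkene has a C9-C7 bond order of 1.28. As to the sequence, the blind forecast that H9-C8 would be further along than C7-S4 at the transition state does not hold: at the transition state, H9-C8 is less advanced than C7-S4.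

B: Where do the charges on C8 and S4 stand?

A: C8 carries a charge of -0.59 e on C8 at the reactant end of the path and then a charge of -0.42 e on C8 at the transition state. S4 carries a charge of 0.72 e on S4 at the reactant end of the path and then a charge of 0.38 e on S4 at the transition state.

B: Where does all of this place the transition state on the path?

A: This is an early transition state, and on average the three forming and breaking bonds stand at 38% of their change in bond order at the transition state. Along the path the bonds change in one stage.

B: How high is the climb?

A: Unless the sentence names something else, read every energy as free energy (low modes after Grimme, 1 M) at B3LYP-D3(BJ)/def2-TZVP on geometries from B3LYP-D3(BJ)/def2-SVP in the gas phase and every barrier as measured from the minimum at the reactant end of the path. The calculation gives a barrier of 12.7 kcal/mol above the minimum at the reactant end of the path, in free energy (low modes after Grimme, 1 M) at B3LYP-D3(BJ)/def2-TZVP//B3LYP-D3(BJ)/def2-SVP in the gas phase. For the height, the blind forecast of 24.0 kcal/mol for the barrier in free energy (low modes after Grimme, 1 M) above the minimum at the reactant end of the path at B3LYP-D3(BJ)/def2-TZVP//B3LYP-D3(BJ)/def2-SVP in the gas phase proved 11.3 kcal/mol too high.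

B: Where does the step end?

A: The step ends with a reaction energy of -27.4 kcal/mol between the minima at the two ends of the path, in free energy (low modes after Grimme, 1 M) at B3LYP-D3(BJ)/def2-TZVP//B3LYP-D3(BJ)/def2-SVP in the gas phase.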